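I look at what is drawn: `C1CC2(Cc3sc4c(c5nn(Cc6ccccc6)[c:5](c5c(C)n4)[O-:1])c13)OCCO2.C[CH2:8][Br:4]>>Cc1c2[c:5]([O:1][CH2:8]C)n(Cc3ccccc3)nc2c2c(sc3c2CCC2(C3)OCCO2)n1.[Br-:4]`. O1 carries the negative charge and sits on C5, a ring carbon bonded to the ring nitrogen that bears the benzyl group. C8 is a methylene carbon with a methyl group and Br4 on it. The step is an SN2 attack on an alkyl halide by an aryloxide. O1-C8 forms. C8-Br4 breaks. I take one saddle point for this step. How high is it? Which kind of energy do I quote? Which zero do I count from?

I settle the convention now: the scale is gas-phase electronic energy, from the isolated molecules, where nothing else is named. Coordinates and energies are those of a neural network potential, OrbMol v2. I begin with the bare electronic energy. For this step the calculation yields a barrier that comes to 11.1 kcal/mol in electronic energy above the separated molecules. I write that down and go on to the next kind of energy available to me, free energy with low modes after Grimme. In that treatment each vibration's entropy lies between that of a harmonic oscillator and that of a free rotor, the softer the vibration, the closer to the rotor, while zero-point energy and enthalpy stay harmonic. The same saddle point now carries a barrier that comes to 24.3 kcal/mol in free energy (low modes treated after Grimme, 298 K, 1 atm) above the separate molecules. On the scale of free energy, the barrier from the isolated molecules is 13.2 kcal/mol higher than in electronic energy. The path was traced from one starting conformer.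

Now the zero. Up to here I have kept the two partners apart. The substrate and the bromoethane can also be taken as one bound unit, and that gives me a second zero. I return to the bare electronic energy. This second zero gives a barrier that comes to 20.5 kcal/mol in electronic energy above the two partners' complex. From the partners' complex the electronic barrier is 9.4 kcal/mol higher than from the separate molecules. I finish with the other kind of energy on this zero, and there this step has a barrier that comes to 21.3 kcal/mol in free energy above the complex of the two partners. The potential was trained to match ωB97M-V in def2-TZVPD.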